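`O=C[C:1]([CH:6]=[CH2:8])=[CH2:9].c1csc([CH:4]=[O:3])c1>>O=C[C:1]1=[CH:6][CH2:8][C@@H:4](c2cccs2)[O:3][CH2:9]1`

`C[C:1]([CH:6]=[CH2:8])=[CH2:9].c1csc([CH:4]=[O:3])c1>>C[C:1]1=[CH:6][CH2:8][C@H:4](c2cccs2)[O:3][CH2:9]1`

The two reactions drawn here belong to one class: read from left to right, each is a hetero-Diels-Alder reaction of a diene with a heterodienophile.

The same aldehyde and the same four-carbon diene chain stand in the formyl member and the methyl member. The aldehyde is a thiophene ring that carries, on the ring carbon next to sulfur, the carbon C4 doubly bonded to O3. The diene is the chain C9, C1, C6, C8, with double bonds C1-C9 and C8-C6 joined by the single bond C6-C1; C8 and C9 are its two methylene ends. In both reactions two bonds form, C8-C4 and C9-O3, and no bond breaks. C1-C9, C8-C6 and C4-O3 each drop to a single bond, and C6-C1 rises to a double bond. The one group that differs stands on C1: a formyl group in the formyl member, a methyl group in the methyl member. C1 gains no new bond to the aldehyde; it is an inner diene carbon, directly bonded to C6 and to C9, and C9 is the atom that gains the bond to O3. Each product holds a six-membered ring of O3, C4, C8, C6, C1 and C9, with one oxygen and five carbons. The thiophene ring stays on C4, the ring double bond lies between C1 and C6, and the varied group stays on C1.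

A gap is called only where it is larger than 1.0 kcal/mol; the numbers compared are barriers at B3LYP-D3(BJ)/def2-SVP in the gas phase; either member's barrier starts from the separated molecules; no structure is optimised anew for the other kind of energy: geometries and harmonic frequencies are those of B3LYP-D3(BJ)/def2-SVP; the zero-point-corrected energy is the electronic energy plus the zero-point energy of the harmonic vibrations. Each member's transition state is the exo one; the endo paths are not compared here. In electronic energy the calculation gives 18.4 kcal/mol for the formyl member and 24.0 kcal/mol for the methyl member, a gap of 5.6 kcal/mol with the formyl member as the lower. In the zero-point-corrected energy the barrier is 19.9 kcal/mol for the formyl member and 25.5 kcal/mol for the methyl member; between the two lies a gap of 5.6 kcal/mol, the formyl member being the lower. Between electronic energy and the zero-point-corrected energy the two barriers move by +1.5 kcal/mol (the formyl member) and +1.5 kcal/mol (the methyl member); the gap, the methyl member's barrier less the formyl member's, stays at +5.6 kcal/mol: unchanged to the tenth. Among 509 counted pairs that 516 reactions of the class form, a barrier's move has a median size of 2.1 kcal/mol, a gap's move one of 0.2 kcal/mol, and eight of ten gaps move by no more than 0.4 kcal/mol; counted over the 357 pairs whose gap is called in electronic energy: the same order in the zero-point-corrected energy in 344, the other order in none, too close to call in 13; the count takes in this pair too. For a further pair of this class, carry the gap over from electronic energy to the zero-point-corrected energy unchanged and allow 0.4 kcal/mol, which covers eight cases of ten; against a gap's 0.2 kcal/mol, a barrier's own median move is 2.1 kcal/mol: twice as much or more; the 0.4 kcal/mol comes from the spread of the gaps' moves and says nothing of the error of the harmonic treatment. This pair's gap moves by 0.0 kcal/mol, within the allowance of 0.4 kcal/mol; the pair's order holds: the formyl member has the lower barrier in electronic energy and in the zero-point-corrected energy.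

How often such an estimate holds was counted on some computed cases of the class; for further cases it may hold less often.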